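Two bonds have to be made and one broken in `CN=[C:1]=[N:8]C.FC(F)(F)c1cccc([C:3](=[O:5])[OH:6])c1>>C/N=[C:1](/[NH:8]C)[O:5][C:3](c1cccc(C(F)(F)F)c1)=[O:6]`: N8-H6 and C1-O5 form, and O6-H6 breaks.

As drawn, from left to right, this step is an addition of a carboxylic acid to a carbodiimide over a ring of six, giving the O-acylisourea.

What are the two molecules on the left? One is the carbodiimide, with C1 as its central carbon and N8 as one of the two nitrogens doubly bonded to it. The other is the carboxylic acid, with C3 as its carboxyl carbon, O5 doubly bonded to C3, and O6 bearing H6.

What stands on the right? There is one molecule, and every atom of the two reactants stands in it. O5 now bridges C3 and C1, and the former H6 stands on N8. Every species is drawn without a formal charge.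

Which oxygen takes which part? The oxygen that gains the bond to C1 is O5, the doubly bonded one, and the oxygen that gives up H6 is O6. The double bond of the carboxyl group changes place: O5-C3 drops to a single bond, and C3-O6 rises to a double bond.

What happens to the nitrogen that receives H6? N8-C1 drops to a single bond.

What sits at the reacting atoms beyond these bonds? At N8 there is a methyl group. At C3 there is the benzene ring, with a trifluoromethyl group in the meta position. At C1 there is the second nitrogen, with a methyl group of its own.

In this class two molecules become one; each reaction energy is the difference between the separate, relaxed molecules of the two sides: what the product side has, less what the reactant side has; everything here is at B3LYP-D3(BJ)/def2-SVP in the gas phase, the geometries and harmonic frequencies too; each species counts as an ideal gas at 1 atm, 298.15 K. The correction of this step is +14.9 kcal/mol: its reaction energy is -20.9 kcal/mol in electronic energy and -6.0 kcal/mol in free energy. Two molecules end as one, so free motion has turned into vibration: the entropy term alone comes to +12.9 kcal/mol; zero-point energy and thermal enthalpy make up the other +2.0 kcal/mol of the correction.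

Over 22,021 computed steps of every class in which two molecules become one (up to 28 non-hydrogen atoms), the corrections centre on a median of +18.1 kcal/mol, with four in five between +16.1 kcal/mol and +19.7 kcal/mol; so a step of no known class is estimated by its electronic reaction energy plus 18.1 kcal/mol, with 2.0 kcal/mol as the margin. The margin is too narrow for some kinds of joining, though, whose correction is only about 15 kcal/mol. For the 49 steps counted in this class alone the correction has a median of +15.1 kcal/mol and spans +14.5 kcal/mol to +16.5 kcal/mol in four cases of five; this step lies inside that range. The finer rule puts the reaction energy in free energy of a further step of the class at its electronic reaction energy plus 15.1 kcal/mol, margin 1.4 kcal/mol (how far that range reaches from its median); the two margins come from how far the corrections scatter; the error of the level itself is in neither.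

Worked on this step, the rule by the count of molecules gives -2.8 kcal/mol; computed: -6.0 kcal/mol; 3.2 kcal/mol apart, outside the count's margin of 2.0 kcal/mol. The class's rule yields -20.9 kcal/mol plus 15.1 kcal/mol, that is -5.8 kcal/mol, and leaves 0.2 kcal/mol to the computed -6.0 kcal/mol: inside the class's margin of 1.4 kcal/mol; of the two the class's rule lands nearer.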